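`CS[C:8]([O:5][CH2:6][C:9](C=O)=[CH2:3])=[S:4]`

Two bonds are at stake, S4-C3 and O5-C6, and here is the reaction that carries them: `CS[C:8]([O:5][CH2:6][C:9](C=O)=[CH2:3])=[S:4]>>CS[C:8](=[O:5])[S:4][CH2:3][C:9](C=O)=[CH2:6]`. As drawn, from left to right, this step is a [3,3] rearrangement of an O-allylic thiono compound to the S-allylic thiolo compound, drawn as one step. What do you have on the left? You have a dithiocarbonate in which O5 is joined to C8 and to the allylic methylene carbon C6, with C8 doubly bonded to the thione sulfur S4. And on the right? You have an isomer, again a dithiocarbonate, with C8 doubly bonded to O5 and with S4 joined to C8 and to the methylene carbon C3. Which bond is new on the product side? S4-C3 forms, joining the sulfur to the carbon that stands as the terminal alkene carbon in the reactant. Which one is gone? O5-C6 breaks, cutting the oxygen from its methylene carbon. What happens to the bonds of the carbon-oxygen-sulfur unit? C8-O5 rises to a double bond and S4-C8 drops to a single bond. And in the allyl part? C6-C9 rises to a double bond and C9-C3 drops to a single bond. What sits at the reacting atoms? You find a formyl group on C9 and a methylthio group on C8. The level is B3LYP-D3(BJ)/def2-SVP in the gas phase, for geometries and harmonic frequencies too; the two reaction energies told here are taken between the reactant and the product, each at its lowest located minimum, as the product side's energy less the reactant side's; throughout this class one molecule becomes another. This step has an electronic reaction energy of -16.6 kcal/mol; with zero-point energy it stands at -17.5 kcal/mol: a correction of -0.9 kcal/mol. Zero-point energy is what vibrations hold even at absolute zero; as many molecules leave as entered, and what changes is how stiff the vibrations are. Over all 14,077 computed steps in which one molecule becomes another, whatever their class, none larger than 26 non-hydrogen atoms, the median of the corrections is 0.0 kcal/mol and four in five fall between -0.9 kcal/mol and +1.8 kcal/mol; without a class to go by, the estimate is the electronic reaction energy itself, give or take 1.8 kcal/mol. The 344 steps counted for this class have their median correction at -0.8 kcal/mol, and four in five of the corrections lie between -1.0 kcal/mol and -0.7 kcal/mol; the step told here stands inside that range. On a further step of the class the estimate of the reaction energy with zero-point energy is its electronic reaction energy less 0.8 kcal/mol, give or take 0.2 kcal/mol (how far that range reaches from its median); both margins are on the correction between the two kinds of energy, neither on the level's own error. This step by the coarser rule: -16.6 kcal/mol unchanged, against -17.5 kcal/mol from the calculation, a gap of 0.9 kcal/mol, inside that rule's margin of 1.8 kcal/mol. By the class's rule the estimate is -16.6 kcal/mol less 0.8 kcal/mol, or -17.4 kcal/mol: a gap of 0.1 kcal/mol to the computed -17.5 kcal/mol, inside that rule's margin of 0.2 kcal/mol; of the two the class's rule lands nearer.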